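Start with what sits on the reacting atoms in `[H]/[N:4]=[C:5](\C(N)=O)[CH:2](N)[OH:6]`. C2 is a saturated carbon that carries an amino group, a hydrogen and the hydroxyl oxygen O6. Next to it stands C5, the carbon of an imine, doubly bonded to N4, which bears one hydrogen. C5 also holds a primary amide group. In the product `NC(=O)[C:5]1([OH:6])[NH:4][CH:2]1N` the hydroxyl group has moved over to the neighbouring carbon, and N4 bridges the two carbons in a three-membered ring. So three bonds must change as drawn. C2-O6 breaks. C5-O6 forms. C2-N4 forms and closes the ring. The four reacting atoms C2, N4, C5 and O6 make up a four-membered ring at the transition state.

What would one make of this from the structures alone? The forecaster reasoned that the amino group on C2 could push electrons toward that carbon as the hydroxyl group leaves. It therefore expected the carbon-oxygen bond at C2 to stretch ahead of the ring closure by N4. The forecaster pictured a path in two stages through one transition state, with the departure of oxygen as the opening stage and both new bonds expected only in the second. The barrier should be high in the forecaster's view, since a hydroxide-like fragment would have to be displaced with no solvent around and the three-membered ring would have to be paid for. The forecaster thought the transition state would show the oxygen mostly detached and the new bonds partly made, so it should lie in the middle of the path.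

Now to the path itself, from the reactant end. Two conventions come beforehand: what follows is electronic energy at B3LYP-D3(BJ)/def2-SVP in the gas phase wherever nothing else is named, with each barrier counted from the minimum at the reactant end of the path, and bond orders are Wiberg bond orders in the IAO basis and charges are IAO charges.

The place to look on the way up is the old carbon-oxygen bond, set against the two contacts that are to become bonds. The calculation finds that at 26% of the stretch of the path in which the bonds change the electronic energy at B3LYP-D3(BJ)/def2-SVP in the gas phase is 35.6 kcal/mol above the minimum at the reactant end of the path, with C2-N4 at 2.36 Å (bond order 0.03), C5-O6 at 2.06 Å (0.14), C2-O6 at 2.03 Å (0.45).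

Where does the top of the hill come? According to the calculation, the transition state comes at 48% of the stretch of the path in which the bonds change. On its position: the blind forecast that the transition state would be central holds: judged by how far the bond changes have come, the transition state is central.

How high is it? The calculation gives a barrier of 48.0 kcal/mol in electronic energy above the minimum at the reactant end of the path at B3LYP-D3(BJ)/def2-SVP in the gas phase. A second functional on the same geometries gives a barrier of 48.9 kcal/mol in electronic energy above the minimum at the reactant end of the path at ωB97M-V/def2-TZVP//B3LYP-D3(BJ)/def2-SVP in the gas phase. On the height: the blind forecast of 47.0 kcal/mol for the barrier in electronic energy above the minimum at the reactant end of the path at B3LYP-D3(BJ)/def2-SVP in the gas phase came out 1.0 kcal/mol too low, which counts as a hit.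

Past the top, the thing to watch is the ring closure, with the oxygen now sitting near its new carbon. The calculation finds that at 75% of the stretch of the path in which the bonds change the electronic energy at B3LYP-D3(BJ)/def2-SVP in the gas phase is 37.1 kcal/mol above the minimum at the reactant end of the path, with C2-N4 at 2.06 Å (bond order 0.49), C5-O6 at 1.44 Å (0.86), C2-O6 at 2.43 Å (0.05).

Do the three bonds go together or in turn? For the oxygen's two bonds, along the path C5-O6 lags behind C2-O6. For the two new bonds, along the path C5-O6 changes before C2-N4. On the sequence: the blind forecast that C2-O6 would change before C2-N4 along the path holds: along the path C2-O6 changes before C2-N4. On the shape of the path: the forecast that the path would run in two stages does not hold: the path has a single stage.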